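Which bonds have to be made and broken in `C=[C:1]1[O:2][C:4](=O)[C@:8]1(C)c1ccoc1>>C=[C:1]=[O:2].C[C:8](c1ccoc1)=[C:4]=O`? Two break, C8-C1 and C4-O2, and no new bond joins atoms that are unbonded in the reactant. As drawn, from left to right, this step is a [2+2] cycloreversion of a 4-alkylidene beta-lactone to two ketenes.

What are you looking at in the reactant, `C=[C:1]1[O:2][C:4](=O)[C@:8]1(C)c1ccoc1`? It has a four-membered ring of C1, O2, C4 and C8. C1 carries an exocyclic methylene group and is bonded to the ring oxygen O2. C4 is the carbonyl carbon of the lactone, bonded to O2 and C8. C8 is a stereocentre with a methyl group and a furan ring as its two substituents, and the furan is attached through a carbon that is not adjacent to the furan oxygen. What comes out? In the parent ketene, `C=[C:1]=[O:2]`, O2-C1 rises to a double bond, and C1 stands between the methylene carbon and O2. In the other ketene, `C[C:8](=[C:4]=O)c1ccoc1`, C8-C4 rises to a double bond, and C8 is no longer a stereocentre.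

Every barrier here is an electronic energy at B3LYP-D3(BJ)/def2-SVP; as its zero a barrier has the reactant at its lowest located minimum; nothing was optimised in a solvent model: the gas-phase geometries are kept, and the energy in such a model is computed on them as they are. This step has a barrier of 46.9 kcal/mol in the gas phase and one of 43.6 kcal/mol in a conductor-like polarizable continuum model of acetonitrile; the shift with the change of medium is -3.3 kcal/mol. Across the 55 steps counted in this class, a median shift of -4.7 kcal/mol is found, and a span of -7.1 kcal/mol to -2.9 kcal/mol for eight of ten; this step is one of the counted; it lies within that span. Where a further step of this class comes in, the estimate of the barrier in the conductor-like model of acetonitrile is the value in the gas phase less 4.7 kcal/mol; that estimate has a margin of 2.4 kcal/mol, the span's greatest distance from the median; what the margin covers is the shift's spread among the counted steps, not a model's error; at 2.4 kcal/mol the margin is over half of the median's 4.7 kcal/mol: the rule says which way the barrier shifts rather than how far. Carried out on this step, the rule gives 46.9 kcal/mol less 4.7 kcal/mol, that is 42.2 kcal/mol; the calculation in the conductor-like model of acetonitrile gives 43.6 kcal/mol, a distance of 1.4 kcal/mol, inside the margin; had nothing been taken off, 3.3 kcal/mol would lie between the two.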